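`O=[CH2:6].[N-:9]=[N+:2]=[NH:7]`

Student: When formaldehyde meets hydrazoic acid, which bonds have to change, and how does the reaction get from one side to the other?

Tutor: Begin with a list of what must be made and what must be given up. N9-H6 forms. N7-C6 forms. C6-H6 breaks. Those are the three changes that the drawn structures show, and you can check them in the labelled reaction `O=[CH2:6].[N-:9]=[N+:2]=[NH:7]>>O=[CH:6][NH:7]/[N:2]=[N:9]\[H]`.

Now look at who is who. In `O=[CH2:6]` the carbon C6 carries the oxygen and two hydrogens, and one of these hydrogens is H6. In `[N-:9]=[N+:2]=[NH:7]` three nitrogens stand in a chain: N7 bears a hydrogen, N2 in the middle has the formal positive charge, and N9 at the end has the formal negative charge. In the product `O=[CH:6][NH:7]/[N:2]=[N:9]\[H]` the carbon C6 still has its oxygen and its other hydrogen, but it is now bonded to N7, while H6 has moved to N9 at the other end of the chain. The formal charges are gone.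

Trace the reacting atoms round: C6, H6, N9, N2, N7, and again C6. That is a ring of five atoms, and this ring is the shape of the transition state.

What remains open? Where on the path does the transition state lie? How high is it? Is there one stage or are there several? And where do the three bonds stand at chosen points along the way?

Two conventions are needed. On the energies, what follows is electronic energy at B3LYP-D3(BJ)/def2-SVP in the gas phase wherever nothing else is named, with each barrier counted from the complex of the two partners. On the bonds, bond orders are Wiberg bond orders in the IAO basis and charges are IAO charges.

As for the shape of the path, the path runs in one stage.

Take a point on the climb and look at three things: the distance of H6 from N9, its distance from C6, and the gap between N7 and C6. The calculation gives that at 25% of the stretch of the path in which the bonds change the electronic energy at B3LYP-D3(BJ)/def2-SVP in the gas phase is 37.0 kcal/mol above the complex of the two partners, with N9-H6 at 1.61 Å (bond order 0.17), N7-C6 at 2.10 Å (0.23), C6-H6 at 1.16 Å (0.76).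

Next comes the top. In the calculation the transition state lies at 38% of the stretch of the path in which the bonds change, and judged by how far the bond changes have come, the transition state is central. The climb comes out as a barrier of 40.9 kcal/mol in electronic energy above the complex of the two partners at B3LYP-D3(BJ)/def2-SVP in the gas phase. With the second method on the same geometry the calculation gives a barrier of 46.8 kcal/mol in electronic energy above the complex of the two partners at ωB97M-V/def2-TZVP//B3LYP-D3(BJ)/def2-SVP in the gas phase.

You also asked how the bonds move relative to the path. For each of them the calculation marks one position. For the new bond to hydrogen, N9-H6 reaches half of its change at 39% of the stretch of the path in which the bonds change. For the old one, C6-H6 reaches half of its change at 40% of that stretch. For the bond between the two partners, N7-C6 reaches half of its change at 52% of that stretch.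

Finally go to the product end and look at the same three distances again, and at what is left of the energy. The calculation gives that at 100% of the stretch of the path in which the bonds change the electronic energy at B3LYP-D3(BJ)/def2-SVP in the gas phase is 1.7 kcal/mol above the complex of the two partners, with N9-H6 at 1.04 Å (bond order 0.89), N7-C6 at 1.44 Å (1.00), C6-H6 at 2.09 Å (0.02).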